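Look at what is drawn before you think about energies. The ring of `CC(C)[c:8]1[n:1][n:4][cH:7][n:6][n:2]1` has six atoms, four of them nitrogen. C8 carries the isopropyl group and C7 carries a hydrogen. C8 has N1 and N2 as ring neighbours, and C7 has N4 and N6. The partner `[CH:5]#[CH:3]` is just C3 and C5 joined by a triple bond, and C3 and C5 each carry one hydrogen.

Here is the step as drawn: `CC(C)[c:8]1[n:1][n:4][cH:7][n:6][n:2]1.[CH:5]#[CH:3]>>CC(C)[C@@:8]12[N:1]=[N:4][C@@H:7]([N:6]=[N:2]1)[CH:3]=[CH:5]2`.

The step drawn here, read from left to right, is a Diels-Alder reaction of an azine with an alkyne.

Two bonds form, C8-C5 and C7-C3. In the product N1-N4 and N2-N6 are drawn as double bonds, and so is C5-C3.

What would you expect from these structures alone? The forecaster reasoned that the four nitrogens should activate the ring. It expected the alkyne to be a weak donor that must bend at both carbons. The forecaster thought that the ring would pay for losing its delocalization. It reasoned that the isopropyl group should damp the ring's appetite for electrons and hinder C5 on its way to C8. The forecaster judged the barrier from that balance. It reasoned that any difference between the new bonds would come from the ring. The forecaster expected C7 to be the more electron-poor and more open carbon, so C7-C3 should change before C8-C5. It reasoned that two strong new sigma bonds would make the step strongly exothermic, and it expected an early transition state. With no intermediate, the path should run in one concerted stage through one saddle point.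

Now take the path from the reactant end. Energies are given in electronic energy at B3LYP-D3(BJ)/def2-SVP in the gas phase and a barrier is counted from the complex of the two partners, unless something else is named. Bond orders are Wiberg bond orders in the IAO basis.

Keep your eye on C8-C5 and C7-C3. At 26% of the stretch of the path in which the bonds change, the electronic energy at B3LYP-D3(BJ)/def2-SVP in the gas phase is 15.9 kcal/mol above the complex of the two partners, with C8-C5 at 2.37 Å (bond order 0.15), C7-C3 at 2.34 Å (0.16).

Where does the transition state lie? The transition state lies at 42% of the stretch of the path in which the bonds change.

How high is it? The calculation gives a barrier of 21.7 kcal/mol in electronic energy above the complex of the two partners at ωB97M-V/def2-TZVP//B3LYP-D3(BJ)/def2-SVP in the gas phase. Beside it stands a barrier of 19.0 kcal/mol in electronic energy above the complex of the two partners at B3LYP-D3(BJ)/def2-SVP in the gas phase. The blind forecast of 22.0 kcal/mol for the barrier in electronic energy above the complex of the two partners at B3LYP-D3(BJ)/def2-SVP in the gas phase lies 3.0 kcal/mol over the calculated value.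

As for the place of that saddle point, the blind forecast that the transition state would be early holds: judged by how far the bond changes have come at the transition state, 31% on average (under 40% early, over 60% late), the transition state is early; the per cent of the stretch says where it lies on the way, which is another measure.

Do the two new bonds change together or one after the other? C7-C3 and C8-C5 are about equally far along at the transition state. Taking the two bonds singly, C7-C3 reaches half of its change at 55% of the stretch of the path in which the bonds change, and C8-C5 reaches half of its change at 57% of that stretch. On the sequence, the blind forecast that C7-C3 would change before C8-C5 along the path stays open: the calculation does not settle it.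

And the shape of the path? The forecast that the path would run in one stage holds: along the path the bonds change in one stage.

Now read C8-C5 and C7-C3 once more, on the far side of the saddle point. At 97% of the stretch of the path in which the bonds change, the electronic energy at B3LYP-D3(BJ)/def2-SVP in the gas phase is 30.3 kcal/mol below the complex of the two partners, with C8-C5 at 1.62 Å (bond order 0.95), C7-C3 at 1.56 Å (0.98).

At 97% of that stretch the path is not yet at its end: the energy there lies 6.4 kcal/mol above the minimum at the product end of the path. The whole step has a reaction energy that comes to -36.7 kcal/mol in electronic energy between the minima at the two ends of the path at B3LYP-D3(BJ)/def2-SVP in the gas phase.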